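The reaction `Brc1ccc([C:2]2=[CH:5][CH2:3][CH:8]=[CH:7][CH2:6]2)cc1>>Brc1ccc(-[c:2]2[cH:5][cH:3][cH:8][cH:7][cH:6]2)cc1.[H][H]` has its reacting atoms inside one carbocycle. C3 and C6 are the saturated ring carbons: C3 carries H3 and C6 carries H6. C3 stands between C5 and C8, and C6 stands between C2 and C7. The bromophenyl group sits on C2, right next to C6, and its bromine lies at the far end of that benzene ring. The drawn double bonds are C2-C5 and C7-C8. The step drawn here, read from left to right, is a loss of dihydrogen from a cyclohexa-1,4-diene to an arene. The bonds H3-C3 and C6-H6 break and H3-H6 forms. Within the ring, C3-C5, C3-C8, C2-C6 and C6-C7 gain double-bond character.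

The forecaster reasoned that H3 and H6 would come together in a single cyclic transition state. It judged that no orbital symmetry penalty should arise. The forecaster thought the main cost would be stretching H3-C3 and C6-H6 while H3-H6 and the arene ring were still developing. The bromophenyl group should act as a spectator, and the bromine should be too remote to matter. The forecaster argued that the gain from the arene ring would be paid for by trading the two bonds to carbon for H3-H6. It concluded that the reaction energy would lie above zero.

Unless something else is named, an energy here is an electronic energy at ωB97M-V/def2-TZVP on geometries from B3LYP-D3(BJ)/def2-SVP in the gas phase, and a barrier is counted from the reactant at its lowest located minimum. For the saddle point, the calculation gives a barrier of 49.3 kcal/mol in electronic energy above the reactant at its lowest located minimum at ωB97M-V/def2-TZVP//B3LYP-D3(BJ)/def2-SVP in the gas phase. The blind forecast of 47.0 kcal/mol for the barrier in electronic energy above the reactant at its lowest located minimum at ωB97M-V/def2-TZVP//B3LYP-D3(BJ)/def2-SVP in the gas phase lies 2.3 kcal/mol under the calculated value.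

The same saddle point carries other numbers once the nuclear terms enter. With zero-point energy included, it stands at a barrier of 44.7 kcal/mol in electronic energy with zero-point energy above the reactant at its lowest located minimum at ωB97M-V/def2-TZVP//B3LYP-D3(BJ)/def2-SVP in the gas phase. Enthalpy brings a barrier of 44.2 kcal/mol in enthalpy above the reactant at its lowest located minimum at ωB97M-V/def2-TZVP//B3LYP-D3(BJ)/def2-SVP in the gas phase. The next kind of energy is free energy, with a barrier of 45.4 kcal/mol in free energy (harmonic, 1 atm) above the reactant at its lowest located minimum at ωB97M-V/def2-TZVP//B3LYP-D3(BJ)/def2-SVP in the gas phase. Going from electronic energy to free energy (harmonic, 1 atm) at B3LYP-D3(BJ)/def2-SVP in the gas phase lowers the barrier, counted from the reactant at its lowest located minimum, by 3.9 kcal/mol. Treating the low modes after Grimme yields a barrier of 45.3 kcal/mol in free energy (low modes after Grimme, 1 atm) above the reactant at its lowest located minimum at ωB97M-V/def2-TZVP//B3LYP-D3(BJ)/def2-SVP in the gas phase.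

The standard state of a free energy for dissolved species names the reference concentration at which each species is counted, in place of a reference pressure. On that footing the two treatments of the modes give a barrier of 45.4 kcal/mol in free energy (harmonic, 1 M) above the reactant at its lowest located minimum at ωB97M-V/def2-TZVP//B3LYP-D3(BJ)/def2-SVP in the gas phase and a barrier of 45.3 kcal/mol in free energy (low modes after Grimme, 1 M) above the reactant at its lowest located minimum at ωB97M-V/def2-TZVP//B3LYP-D3(BJ)/def2-SVP in the gas phase.

Now the end of the step. The path closes with a reaction energy in electronic energy between the minima at the two ends of the path at ωB97M-V/def2-TZVP//B3LYP-D3(BJ)/def2-SVP in the gas phase that comes to -0.7 kcal/mol. The geometry method gives a reaction energy in electronic energy between the minima at the two ends of the path at B3LYP-D3(BJ)/def2-SVP in the gas phase that comes to -2.9 kcal/mol. The separated products show a reaction energy in electronic energy between the separate, relaxed molecules of the two sides at ωB97M-V/def2-TZVP//B3LYP-D3(BJ)/def2-SVP in the gas phase that comes to 0.6 kcal/mol. The blind forecast of 3.0 kcal/mol for the reaction energy in electronic energy between the separate, relaxed molecules of the two sides at ωB97M-V/def2-TZVP//B3LYP-D3(BJ)/def2-SVP in the gas phase lies 2.4 kcal/mol over the calculated value.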